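Which bonds change in the step below, and how high is its barrier? In `O=[C:4]1[CH2:2][CH2:1][C@@H:3]1c1ccncc1>>O=[C:4]=[CH2:2].c1cc([CH:3]=[CH2:1])ccn1`, the carbonyl oxygen sits on C4, the pyridine ring sits on C3 through the ring carbon para to its nitrogen, and C1 and C2 are methylene carbons. The step drawn here, read from left to right, is a [2+2] cycloreversion of a cyclobutanone to a ketene and an alkene.

The reactant `O=[C:4]1[CH2:2][CH2:1][C@@H:3]1c1ccncc1` is a ketone with a four-membered carbon ring, and its ring bonds are C2-C4, C2-C1, C1-C3 and C3-C4. C3 is a stereocentre: its four substituents are one hydrogen, the pyridine ring, C1 and C4. C4 carries the oxygen through a double bond and bears no hydrogen. C1 and C2 each carry two hydrogens, and the four-membered ring has no further substituent. The nitrogen of the pyridine ring stands opposite the carbon bonded to C3, and it carries no hydrogen and no formal charge. No atom of the pyridine ring takes part in the bond changes.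

Two of the four ring bonds break: C2-C1, between the two methylene carbons, and C3-C4, between the carbon that bears the pyridine ring and the carbonyl carbon. These two bonds lie on opposite sides of the ring and share no atom. The step gives two molecules. In the ketene `[CH2:2]=[C:4]=O`, C2-C4 rises to a double bond: C4 now bears two double bonds, one to the oxygen and one to C2, and C2 keeps its two hydrogens. In the alkene `[CH2:1]=[CH:3]c1ccncc1`, C1-C3 rises to a double bond: C3 keeps its hydrogen and the pyridine ring, and C1 keeps its two hydrogens.

In this class one molecule passes through the saddle point; level, geometries and harmonic frequencies: B3LYP-D3(BJ)/def2-SVP, gas phase; both barriers count from the reactant at its lowest located minimum. Zero-point energy is what a molecule's vibrations keep at absolute zero; a barrier takes in its change from starting point to saddle point. This reaction's barrier: 53.0 kcal/mol in electronic energy, 50.6 kcal/mol with zero-point energy; the correction is -2.4 kcal/mol. Four in five of 44 counted reactions of the class show a correction from -2.6 kcal/mol to -2.0 kcal/mol, median -2.2 kcal/mol. Taking 2.2 kcal/mol off the electronic barrier of each of these reactions gave the one with zero-point energy to within 0.4 kcal/mol in at least four cases in five: the margin to keep. 53.0 kcal/mol less 2.2 kcal/mol leaves 50.8 kcal/mol; computed: 50.6 kcal/mol; the gap, 0.2 kcal/mol, lies inside the margin.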